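On the board we have `C[S:1]Cc1ccc(F)cc1.C#C[CH2:7][Br:9]>>C#C[CH2:7][S@@+:1](C)Cc1ccc(F)cc1.[Br-:9]`. The forecaster thought of charge before anything else: two neutral molecules would give an ion pair. It reasoned that a polar medium should help considerably.

As drawn, from left to right, this step is a bimolecular alkylation of a sulfide by an alkyl halide to a sulfonium salt. Partner A is `C[S:1]Cc1ccc(F)cc1`, which bears S1, and partner B is `C#C[CH2:7][Br:9]`, which bears C7 and Br9. S1 carries a methyl group and a benzyl arm with fluorine on its ring, and C7 stands between the alkyne and Br9. The bonds that change are S1-C7, which forms, and C7-Br9, which breaks.

Let us follow the forecaster across the board, one structural feature at a time. It expected the lone pair on S1 to be a soft and reasonably good nucleophile. The forecaster judged that the two arms on sulfur would stand only slightly in the way. It also thought the fluorinated ring should draw a little electron density from S1. Turning to the other partner, the forecaster reasoned that the alkyne beside C7 should stabilise the loosened bonding through conjugation. That would lower the barrier relative to a plain primary bromide, and bromide itself was expected to be a good leaving group. Against all this stood one worry. The forecaster argued that the barrier should remain noticeably above that of an anion attacking a neutral molecule, because the bromide would have to be pulled away from an initially neutral pair. It concluded with a single figure for the barrier in enthalpy.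

For the geometry, the forecaster pictured a fairly symmetric transition state at this primary carbon. It expected a clearly stretched C7-Br9 and an S1-C7 that would still be long. It reasoned that the step would be roughly thermoneutral or slightly favourable in the polar medium. From this it concluded that the transition state would be neither clearly early nor clearly late, and it settled on central.

Now we take up the calculation, and we begin on the bromine side. Partner B comes to the board with a C7-Br9 distance of 2.00 Å at the reactant end of the path. Beside it we write a C7-Br9 distance of 2.56 Å at the transition state, and the forecast of 2.45 Å for C7-Br9 came out 0.11 Å too short, which counts as a hit.

We walk over to the sulfur side. There the optimised structure has an S1-C7 distance of 2.52 Å. The forecast of 2.40 Å for S1-C7 came out 0.12 Å too short, which counts as a hit. For scale we also note an S1-C7 distance of 1.84 Å at the product end of the path. The three atoms at the centre of the action make an angle S1-C7-Br9 of 164° at the transition state.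

Lengths alone leave us wanting a second measure, so we add bond orders and charges. The charges are IAO charges and the bond orders are of Wiberg's kind, in the IAO basis, at B3LYP-D3(BJ)/ma-def2-SVP (with p functions on hydrogen). The saddle point carries an S1-C7 bond order of 0.35 at the transition state and a C7-Br9 bond order of 0.41. Let us put those on a scale from one end of the path to the other. S1-C7 has covered 37% of the way to its product bond order, and C7-Br9 has covered 57% of the way to its product bond order. On average the two forming and breaking bonds stand at 47% of their change in bond order. We can also write down a synchronicity of 0.79 at the transition state. The blind forecast that the transition state would be central holds: this is a central transition state. Along the path the bonds change in one stage.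

Charge is the next column on the board. On sulfur we find S1 with a charge of 0.04 e at the reactant end of the path and S1 with a charge of 0.28 e at the transition state. On bromine we find Br9 with a charge of -0.10 e at the reactant end of the path and Br9 with a charge of -0.61 e at the transition state. Counting by molecule, partner A has given up 0.35 e of charge at the transition state, and partner B has taken up 0.35 e of charge at the transition state. For the frontier orbitals of the pair, the gap from the HOMO of partner B to the LUMO of partner A at B3LYP-D3(BJ)/ma-def2-SVP (with p functions on hydrogen), 7.0 eV, is larger than the gap from the HOMO of partner A to the LUMO of partner B at B3LYP-D3(BJ)/ma-def2-SVP (with p functions on hydrogen), 4.8 eV.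

That brings us to energies, and we should fix our convention before writing any down. The level is ωB97M-V/def2-TZVP//B3LYP-D3(BJ)/ma-def2-SVP (with p functions on hydrogen) in a conductor-like polarizable continuum model of acetonitrile and the energies are given in enthalpy, unless something else is named; a barrier is counted from the separated molecules; the geometries were optimised in that medium too. What does it cost to bring the two molecules into their saddle-point shapes? The electronic distortion energy of partner A at B3LYP-D3(BJ)/ma-def2-SVP (with p functions on hydrogen) in a conductor-like polarizable continuum model of acetonitrile, 0.5 kcal/mol, is smaller than that of partner B, 19.3 kcal/mol. Opposite that cost we write an electronic interaction energy of -12.2 kcal/mol between the two distorted partners at the transition state at B3LYP-D3(BJ)/ma-def2-SVP (with p functions on hydrogen) in a conductor-like polarizable continuum model of acetonitrile. The medium gets its own line. Going from the gas phase to a conductor-like polarizable continuum model of acetonitrile at B3LYP-D3(BJ)/ma-def2-SVP (with p functions on hydrogen), both on the geometries optimised in a conductor-like polarizable continuum model of acetonitrile, in electronic energy, lowers the barrier, counted from the separated molecules, by 8.7 kcal/mol. For the step as a whole we note a -4.4 kcal/mol reaction energy in enthalpy between the separate, relaxed molecules of the two sides at ωB97M-V/def2-TZVP//B3LYP-D3(BJ)/ma-def2-SVP (with p functions on hydrogen) in a conductor-like polarizable continuum model of acetonitrile.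

Now the height itself, which we compare across the functionals. With the saddle point and the minima on both sides kept as optimised at B3LYP-D3(BJ)/ma-def2-SVP (with p functions on hydrogen), the barrier in enthalpy above the separated molecules in a conductor-like polarizable continuum model of acetonitrile comes to 8.0 kcal/mol at B3LYP-D3(BJ)/ma-def2-SVP (with p functions on hydrogen), 8.6 kcal/mol at B3LYP-D3(BJ)/def2-TZVP, 12.3 kcal/mol at PBE0-D3(BJ)/def2-TZVP, 17.3 kcal/mol at ωB97X-D/def2-TZVP and 17.3 kcal/mol at ωB97M-V/def2-TZVP. The blind forecast of 19.0 kcal/mol for the barrier in enthalpy above the separated molecules at ωB97M-V/def2-TZVP//B3LYP-D3(BJ)/ma-def2-SVP (with p functions on hydrogen) in a conductor-like polarizable continuum model of acetonitrile came out 1.7 kcal/mol too high, which counts as a hit.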